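Start with what the forecaster could see, and what stayed hidden. It had the two drawn structures, the reactant `C=[C:7](N)[C:9](=[O:6])/[C:4](O)=[C:3](/C)N` and the product `C=[C:7](N)[C:3](C)(N)[C:4](O)=[C:9]=[O:6]`, the list of bonds that change, and the method to be used. It had no energy, no length and no bond order.

What do the drawings say? In the reactant, C7 carries an amino group and a methylene end, and it is joined to the carbonyl carbon C9. C9 is joined to C4, which bears the hydroxyl group, and C4 is double-bonded to C3, which bears a methyl group and an amino group. In the product, C7 sits on C3. So C3-C7 forms and C9-C7 breaks. C4-C3 drops to a single bond, C4-C9 rises to a double bond, and C9 ends up doubly bonded to both C4 and O6. At the transition state C7, C9, C4 and C3 make up a four-membered ring, with O6 outside it.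

How did the forecaster get from there to its guesses? The forecaster pictured C7 bridging two termini that have one carbon between them, and it reasoned that such a passage should be demanding. It thought that the nitrogen lone pairs on C7 and on C3 would ease the passage somewhat. The forecaster argued that the product gives up the conjugation of the reactant, so the step should cost energy. From that it inferred that the transition state would look like the product. It expected the two partial bonds to have nearly the same length, with the forming one expected to be the slightly longer.

Now to the calculation, geometry before energy. The optimised saddle point has a single imaginary frequency of 568i cm-1, and the path has a single stage. Where is the forming bond? The structure shows C3-C7 measuring 1.98 Å at the transition state. The forecast of 2.10 Å for C3-C7 came out 0.12 Å too long, which counts as a hit. And the breaking bond? It starts with C9-C7 measuring 1.51 Å at the reactant end of the path, and at the saddle point you find C9-C7 measuring 1.88 Å at the transition state. On that distance, the forecast of 2.05 Å for C9-C7 came out 0.17 Å too long.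

How far have the bonds come? A word on definitions: the charges are IAO charges and the bond orders are of Wiberg's kind, in the IAO basis, at B3LYP-D3(BJ)/def2-SVP. By that count, C3-C7 has made 48% of its change in bond order at the transition state, and C9-C7 has made 52% of its change in bond order. The calculation also gives a synchronicity of 0.96 at the transition state. As for the position along the path, the blind forecast that the transition state would be late does not hold: this is a central transition state.

That leaves the energies, and you need the convention: what follows is electronic energy at M06-2X/def2-TZVP on geometries from B3LYP-D3(BJ)/def2-SVP in the gas phase wherever nothing else is named, with each barrier counted from the minimum at the reactant end of the path. The two ends of the path are separated by a reaction energy in electronic energy between the minima at the two ends of the path at M06-2X/def2-TZVP//B3LYP-D3(BJ)/def2-SVP in the gas phase that comes to 23.1 kcal/mol. How high is the climb? The computed answer is a 71.8 kcal/mol barrier in electronic energy above the minimum at the reactant end of the path at M06-2X/def2-TZVP//B3LYP-D3(BJ)/def2-SVP in the gas phase. The blind forecast of 42.0 kcal/mol for the barrier in electronic energy above the minimum at the reactant end of the path at M06-2X/def2-TZVP//B3LYP-D3(BJ)/def2-SVP in the gas phase came out 29.8 kcal/mol too low.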